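`FC(F)[C:8]1=[CH:6][C@H:1]([SiH3:4])[CH:3]=[CH:2]1`

Notes to self: start with what sits on the ring. The ring has five carbons: C1, C3, C2, C8 and C6. C1 carries a hydrogen and the silyl group, Si4, and its ring neighbours are C3 and C6. The difluoromethyl group sits on C8, whose ring neighbours are C6 and C2. So C8 is two bonds from C1 through C6, and two bonds from C3 through C2. As drawn, the ring double bonds on the left are C8-C6 and C3-C2.

The reaction: `FC(F)[C:8]1=[CH:6][C@H:1]([SiH3:4])[CH:3]=[CH:2]1>>FC(F)[C:8]1=[CH:2][C@@H:3]([SiH3:4])[CH:1]=[CH:6]1`.

As drawn, from left to right, this step is a [1,5]-sigmatropic shift of a silyl group around a cyclopentadiene ring.

Reading the bonds off the drawing: Si4-C1 breaks and Si4-C3 forms. C1-C6 rises to a double bond, and C2-C8 rises to a double bond. C3-C2 drops to a single bond, and C8-C6 drops to a single bond. On the right the silyl group sits on C3, and the difluoromethyl group is still on C8.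

The forecaster reasoned that a long and weak silicon-carbon bond should make for a low barrier. It also argued that silicon could bridge two carbons at once. The forecaster reasoned that C8 lay equally far from C1 and C3, and it expected reactant and product to be close in energy. A transition state midway between them should come from that, with silicon equidistant from C1 and C3. The difluoromethyl group should act only at a distance, so the forecaster expected a path in one stage. It also expected the breaking bond and the forming bond to change in step.

Now the calculation. The level is B3LYP-D3(BJ)/def2-SVP in the gas phase and the energies are given in electronic energy, unless something else is named; a barrier is counted from the minimum at the reactant end of the path. By bond order is meant the Wiberg bond order in the IAO basis, by charge the IAO charge.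

Watch Si4 with C3 and C1. At 2% of the stretch of the path in which the bonds change the electronic energy at B3LYP-D3(BJ)/def2-SVP in the gas phase is 2.6 kcal/mol above the minimum at the reactant end of the path, with Si4-C3 at 2.61 Å (bond order 0.07), Si4-C1 at 1.94 Å (0.76).

Where does the transition state lie? The transition state lies at 50% of the stretch of the path in which the bonds change.

And how do Si4-C3 and Si4-C1 look there? At 50% of the stretch of the path in which the bonds change the electronic energy at B3LYP-D3(BJ)/def2-SVP in the gas phase is 14.0 kcal/mol above the minimum at the reactant end of the path, with Si4-C3 at 2.16 Å (bond order 0.42), Si4-C1 at 2.16 Å (0.42).

The climb comes out as a barrier in electronic energy above the minimum at the reactant end of the path at B3LYP-D3(BJ)/def2-SVP in the gas phase that comes to 14.0 kcal/mol. Beside it stands a barrier in electronic energy above the minimum at the reactant end of the path at ωB97M-V/def2-TZVP//B3LYP-D3(BJ)/def2-SVP in the gas phase that comes to 12.5 kcal/mol. The blind forecast of 14.0 kcal/mol for the barrier in electronic energy above the minimum at the reactant end of the path at B3LYP-D3(BJ)/def2-SVP in the gas phase is exactly the calculated value and counts as a hit.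

The blind forecast that the transition state would be central holds: judged by how far the bond changes have come, the transition state is central.

Do Si4-C1 and Si4-C3 change together or one after the other? The forecast that the two bonds would change together along the path is left without a verdict here. Si4-C3 reaches half of its change at 50% of the stretch of the path in which the bonds change, and Si4-C1 reaches half of its change at 50% of that stretch.

As for the shape of the path, the blind forecast that the path would run in one stage holds: the path runs in one stage.

Back to Si4, with C3 and C1 once more. At 74% of the stretch of the path in which the bonds change the electronic energy at B3LYP-D3(BJ)/def2-SVP in the gas phase is 7.8 kcal/mol above the minimum at the reactant end of the path, with Si4-C3 at 1.99 Å (bond order 0.70), Si4-C1 at 2.40 Å (0.14).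

The point at 74% of that stretch is not the path's end: its energy stands 7.8 kcal/mol above the minimum at the product end of the path. The calculation finds a reaction energy of 0.0 kcal/mol in electronic energy between the minima at the two ends of the path at B3LYP-D3(BJ)/def2-SVP in the gas phase.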